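Groups on the reacting atoms, read off the drawing: `COC(=O)[C:9](C)=[C:1]=O.C1C[CH:4]=[CH:5]1>>COC(=O)[C@:9]1(C)[C:1](=O)[C@H:5]2CC[C@@H:4]12`. The step drawn here, read from left to right, is a [2+2] cycloaddition of a ketene with an alkene to a cyclobutanone. Note to self, the left-hand molecule, `COC(=O)[C:9](C)=[C:1]=O`, is the ketene. Its two reacting carbons are neighbours, joined by a double bond. C9 is the outer one: it bears a methyl group and an ester group, and the carbonyl carbon of that ester is attached directly to C9. C1 is the central ketene carbon: its partners are C9 and a doubly bonded oxygen, and it carries no hydrogen and no other substituent. The other molecule, `[CH:4]1=[CH:5]CC1`, is cyclobutene, a four-membered ring. Its double bond joins C4 and C5. Each of these two carbons bears one hydrogen and one ring methylene group. The two methylene groups are bonded to each other and take no part in the bond changes. The alkene is symmetric as drawn, so watch the labels: C4 and C5 are told apart by their partners in the product. Two bonds form. C9-C4 joins the ester-bearing carbon to one alkene carbon, and C1-C5 joins the central ketene carbon to the other. C9-C1 drops to a single bond, and so does C5-C4. Nothing breaks as drawn. What is new in `COC(=O)[C@:9]1(C)[C:1](=O)[C@H:5]2CC[C@H:4]21` is a four-membered ring of C9, C1, C5 and C4, a ketone at C1, fused to the old ring along C4-C5. C9 now bears four carbons: the methyl carbon, the ester carbon, C1 and C4. C4 and C5 each keep their hydrogen, and C9, C4 and C5 are all drawn with defined configuration. Counted from the separated molecules: electronic energies, gas phase, geometries from B3LYP-D3(BJ)/def2-SVP throughout. The barrier of this step: 14.2 kcal/mol at B3LYP-D3(BJ)/def2-SVP; 19.2 kcal/mol at B3LYP-D3(BJ)/def2-TZVP; the move, +5.0 kcal/mol. Among the 86 steps of its class computed alike the median move is +2.9 kcal/mol; between +2.0 kcal/mol and +4.0 kcal/mol lie eight of ten: this step lies over the upper end of that span. The barrier at B3LYP-D3(BJ)/def2-SVP with the class's median added came within 1.1 kcal/mol of the barrier at B3LYP-D3(BJ)/def2-TZVP in eight of ten or more of these steps: allow for as much on a next step of the class. This step's own sum, 17.1 kcal/mol, misses its barrier at B3LYP-D3(BJ)/def2-TZVP by 2.1 kcal/mol: more than the allowance.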